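`C[N+:3](C)([O-:4])[C:7]1(CC#N)CC[CH2:8]1`

Take H8-O4, H8-C8 and C7-N3, the three bonds that have to be made and broken, and read them off the reaction as drawn: `C[N+:3](C)([O-:4])[C:7]1(CC#N)CC[CH2:8]1>>C[N:3](C)[OH:4].N#CC[C:7]1=[CH:8]CC1`. The step drawn here, read from left to right, is a Cope elimination. What is the starting molecule? It is a cyclobutane that carries an amine oxide group and a cyanomethyl group on one and the same ring carbon. That carbon is C7, and it bears no hydrogen: its four neighbours are N3, C8, the other ring methylene next to it and the methylene of the cyanomethyl group. What sits on N3? You find two methyl groups, C7 and O4; N3 bears the formal positive charge and O4 the formal negative charge. C8 is a ring methylene, and H8 is one of its two hydrogens. Which bonds change? H8-O4 forms, H8-C8 breaks and C7-N3 breaks. And what do you get? There are two products: a dimethylhydroxylamine, whose O4 now bears the former H8, and a cyclobutene, in which C8-C7 rises to a double bond. The class here is one where one molecule passes through the saddle point; the barriers stand above the reactant at its lowest located minimum, and B3LYP-D3(BJ)/def2-SVP, gas phase, supplied energies, geometries and harmonic frequencies. The zero-point energy is the vibrational energy left at absolute zero; the saddle point's share less the starting point's is added to the electronic barrier. A barrier of 16.6 kcal/mol with zero-point energy stands beside this step's electronic barrier of 21.0 kcal/mol: the correction is -4.4 kcal/mol. Four in five of 86 counted steps of the class show a correction from -4.8 kcal/mol to -3.6 kcal/mol, median -4.3 kcal/mol; this step's correction lies inside that range. With 4.3 kcal/mol taken off, the electronic barrier met the barrier with zero-point energy within 0.7 kcal/mol in at least four of five counted steps; the same serves for a further step of the class. Here: 21.0 kcal/mol less 4.3 kcal/mol leaves 16.7 kcal/mol, against 16.6 kcal/mol computed: 0.1 kcal/mol apart, inside the margin.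

How often such an estimate holds was counted on some computed cases of the class; for further cases it may hold less often.

With the geometries unchanged, a better level, ωB97M-V/def2-TZVP, gives this step an electronic barrier of 30.8 kcal/mol.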